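In `O=[N+]([O-])c1cccc(S[C:5]([O:9][CH2:2][CH:8]=[CH2:1])=[S:7])c1>>O=[N+]([O-])c1cccc(S[C:5](=[O:9])[S:7][CH2:1][CH:8]=[CH2:2])c1`, C5 carries a doubly bound sulfur S7, an oxygen O9 and a second sulfur that leads to a benzene ring with a nitro group meta to it. O9 bears the allyl chain, with C2 next to the oxygen and the double bond C8-C1 at its far end. S7 and C1 are the two atoms that can reach each other around this chain. The new bond S7-C1 forms and O9-C2 breaks. C5-O9 rises to a double bond and S7-C5 drops to a single bond. C2-C8 rises to a double bond and C8-C1 drops to a single bond. As drawn, from left to right, this step is a concerted [3,3] rearrangement of an O-allylic thiono compound to the S-allylic thiolo compound. At the transition state, the reacting atoms C5, O9, C2, C8, C1 and S7 form a ring of six atoms in a boat shape.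

The forecaster reasoned that a weak carbon-sulfur double bond would give way to a strong carbonyl. It reasoned that a new carbon-sulfur single bond in place of the carbon-oxygen single bond would be a smaller loss. The forecaster expected this generic gain to set the reaction energy. The nitroaryl sulfur group was thought to help the product only slightly. For the barrier, the forecaster judged that the forming and the breaking bond would both be partial at the transition state. It reasoned that a boat would eclipse the two termini and press the lone pairs on oxygen and sulfur closer together. The boat should therefore lie above the chair.

To put numbers on the climb, the level is ωB97M-V/def2-TZVP//B3LYP-D3(BJ)/def2-SVP in the gas phase and the energies are given in electronic energy, unless something else is named; a barrier is counted from the reactant at its lowest located minimum. At the saddle point the calculation finds a barrier in electronic energy above the reactant at its lowest located minimum at ωB97M-V/def2-TZVP//B3LYP-D3(BJ)/def2-SVP in the gas phase that comes to 28.4 kcal/mol. The blind forecast of 32.0 kcal/mol for the barrier in electronic energy above the reactant at its lowest located minimum at ωB97M-V/def2-TZVP//B3LYP-D3(BJ)/def2-SVP in the gas phase lies 3.6 kcal/mol over the calculated value.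

The zero-point correction gives a barrier in electronic energy with zero-point energy above the reactant at its lowest located minimum at ωB97M-V/def2-TZVP//B3LYP-D3(BJ)/def2-SVP in the gas phase that comes to 27.2 kcal/mol. The enthalpy scale shows a barrier in enthalpy above the reactant at its lowest located minimum at ωB97M-V/def2-TZVP//B3LYP-D3(BJ)/def2-SVP in the gas phase that comes to 26.8 kcal/mol. The free energy of activation is the difference in Gibbs free energy between the saddle point and the reactant, the quantity that enters the rate of the step. Grimme's handling of the low modes gives a barrier in free energy (low modes after Grimme, 1 atm) above the reactant at its lowest located minimum at ωB97M-V/def2-TZVP//B3LYP-D3(BJ)/def2-SVP in the gas phase that comes to 27.7 kcal/mol.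

The geometries can stay fixed while the method changes: the barrier in electronic energy above the reactant at its lowest located minimum in the gas phase, always with the saddle point and the minima on both sides as optimised at B3LYP-D3(BJ)/def2-SVP, comes to 22.9 kcal/mol at B3LYP-D3(BJ)/def2-SVP, 26.2 kcal/mol at PBE0-D3(BJ)/def2-SVP, 25.5 kcal/mol at PBE0-D3(BJ)/def2-TZVP, 28.4 kcal/mol at ωB97X-D/def2-TZVP and 28.4 kcal/mol at ωB97M-V/def2-TZVP.

The surrounding medium comes last. Going from the gas phase to the SMD (solvation model based on density) continuum model of acetonitrile at B3LYP-D3(BJ)/def2-SVP, in electronic energy, lowers the barrier, counted from the reactant at its lowest located minimum, by 1.8 kcal/mol.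

The step closes with a reaction energy of -15.5 kcal/mol in electronic energy between the minima at the two ends of the path at ωB97M-V/def2-TZVP//B3LYP-D3(BJ)/def2-SVP in the gas phase. The blind forecast of -17.0 kcal/mol for the reaction energy in electronic energy between the separate, relaxed molecules of the two sides at ωB97M-V/def2-TZVP//B3LYP-D3(BJ)/def2-SVP in the gas phase lies 2.1 kcal/mol under the calculated value.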